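The oxazol-2-yl member: `Clc1ccc([C:6]#[N+:1][S-:3])cc1.c1coc([C:7]#[CH:9])n1>>Clc1ccc(-[c:6]2[n:1][s:3][c:7](-c3ncco3)[cH:9]2)cc1`

The methyl member: `Clc1ccc([C:6]#[N+:1][S-:3])cc1.C[C:7]#[CH:9]>>C[c:7]1[s:3][n:1][c:6](-c2ccc(Cl)cc2)[cH:9]1`

The two reactions drawn here belong to one class: read from left to right, each is a 1,3-dipolar cycloaddition of a nitrile sulfide to an alkyne.

One thing changes between the two drawings: the group on C7, which is an oxazol-2-yl ring in the oxazol-2-yl member and a methyl group in the methyl member. The nitrile sulfide is the same molecule in both reactions. C6 carries a phenyl ring with chlorine para to it and is triple-bonded to N1; N1 carries a formal plus charge and is bonded to S3, which carries a formal minus charge. The alkyne is terminal: C7 and C9 share the triple bond, and C9 carries a hydrogen.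

Two bonds form, C6-C9 and S3-C7, and none is drawn as breaking. C6-N1 is a triple bond in the nitrile sulfide and a ring bond in the product. C9-C7 is a triple bond in the alkyne and a ring bond in the product.

The varied group sits directly on C7, one of the atoms that takes on a new bond. The oxazole ring is attached through its carbon between the ring oxygen and the ring nitrogen.

Each product is an isothiazole, a five-membered ring. Going round it: S3, N1, C6, C9, C7. The chlorophenyl ring stays on C6, the hydrogen on C9 and the varied group on C7, next to the sulfur.

The numbers compared are electronic energies at B3LYP-D3(BJ)/def2-SVP; no lower barrier is named where the two lie within 1.0 kcal/mol; each structure is the one optimised in the gas phase, with the solvent model added by a single-point calculation; a barrier means, for both members, the height above the separated molecules.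

The barriers in the gas phase are 5.0 kcal/mol for the oxazol-2-yl member and 7.8 kcal/mol for the methyl member: the oxazol-2-yl member has the lower barrier, by 2.8 kcal/mol.

In a conductor-like polarizable continuum model of acetonitrile the barrier is 7.5 kcal/mol for the oxazol-2-yl member and 10.5 kcal/mol for the methyl member, a gap of 3.0 kcal/mol with the oxazol-2-yl member as the lower.

Between the gas phase and the conductor-like model of acetonitrile the two barriers move by +2.5 kcal/mol (the oxazol-2-yl member) and +2.7 kcal/mol (the methyl member): the gap (the methyl member's barrier less the oxazol-2-yl member's) goes from +2.8 kcal/mol to +3.0 kcal/mol and so moves by 0.2 kcal/mol.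

Taking the counted pairs of the class together, 343 pairs of 273 reactions, the same change of medium moves a barrier by 2.4 kcal/mol in the median and a pair's gap by 0.2 kcal/mol, sizes without sign; eight of ten gaps move by 0.6 kcal/mol or less; counted over the 116 pairs whose gap is called in the gas phase: the same order in the conductor-like model of acetonitrile in 87, the other order in none, too close to call in 29; this pair is one of those counted.

Should a further pair of this class come up, the estimate of the gap in the conductor-like model of acetonitrile is the gap in the gas phase, to within 0.6 kcal/mol in eight cases of ten; the barriers themselves move at least twice as far: 2.4 kcal/mol in the median against 0.2 kcal/mol; none of these numbers says how accurate the continuum model is.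

For this pair the gap's move is 0.2 kcal/mol: within the 0.6 kcal/mol that covers eight cases of ten; the pair's order holds: the oxazol-2-yl member has the lower barrier in the gas phase and in the conductor-like model of acetonitrile.

How often such an estimate holds was counted on some computed cases of the class; for further cases it may hold less often.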